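Start with what the drawing shows: `COC[C@H]1C[C@H:6]2[CH:8]=[CH:2][C@@H:1]1[N:4]=[N:9]2>>COC[C@H]1C[CH:6]=[CH:8][CH:2]=[CH:1]1.[N:9]#[N:4]`. The azo bridge joins C1 to C6 through N4 and N9. C1 also carries C2 and a ring carbon that bears the methoxymethyl group. C6 also carries C8 and a ring methylene. The methoxymethyl group therefore stands next to a reacting atom, on the side of C1, and nothing is attached to N4 or N9 except each other and the bridgehead carbons.

As drawn, from left to right, this step is a retro-Diels-Alder loss of dinitrogen from the bridged adduct of an azine and an alkene or allene.

What has to change? C6-N9 and N4-C1 break, and the two nitrogens leave as dinitrogen. C6-C8 and C1-C2 rise to double bonds and N4-N9 to a triple bond, while C2-C8 drops to a single bond, and a diene remains in a six-membered ring.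

What could be said before any calculation? The forecaster reasoned that dinitrogen would be an extraordinarily stable fragment to expel. It also expected the new double bonds to conjugate with the old one, a mistake, since the old one becomes a single bond and they conjugate only with each other. The barrier should therefore sit below that of a comparable all-carbon bicycle. The reaction energy should be negative, with the tightening nitrogen-nitrogen bond and the conjugated diene pushing in one direction.

But what does "the barrier" mean here? The level is ωB97M-V/def2-TZVP//B3LYP-D3(BJ)/def2-SVP in the gas phase, the energies are given in electronic energy and a barrier is counted from the reactant at its lowest located minimum, unless something else is named. On that footing the calculation gives a barrier of 10.7 kcal/mol at ωB97M-V/def2-TZVP//B3LYP-D3(BJ)/def2-SVP in the gas phase, in electronic energy, above the reactant at its lowest located minimum. Concerning the height of this climb, the blind forecast of 24.0 kcal/mol for the barrier in electronic energy above the reactant at its lowest located minimum at ωB97M-V/def2-TZVP//B3LYP-D3(BJ)/def2-SVP in the gas phase proved 13.3 kcal/mol too high.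

Is one figure enough? Once the nuclei vibrate, the saddle point stands at a barrier of 9.1 kcal/mol at ωB97M-V/def2-TZVP//B3LYP-D3(BJ)/def2-SVP in the gas phase, in electronic energy with zero-point energy, above the reactant at its lowest located minimum. The enthalpy of activation is the enthalpy of the saddle point minus that of the reactant, which adds thermal energy and the pressure-volume term to the electronic energy with its zero-point energy. That quantity comes to a barrier of 9.2 kcal/mol at ωB97M-V/def2-TZVP//B3LYP-D3(BJ)/def2-SVP in the gas phase, in enthalpy, above the reactant at its lowest located minimum. Is heat all that has to be known? The next kind of energy brings a barrier of 8.9 kcal/mol at ωB97M-V/def2-TZVP//B3LYP-D3(BJ)/def2-SVP in the gas phase, in free energy (harmonic, 1 atm), above the reactant at its lowest located minimum. How much hangs on the soft vibrations? Their separate treatment gives a barrier of 9.0 kcal/mol at ωB97M-V/def2-TZVP//B3LYP-D3(BJ)/def2-SVP in the gas phase, in free energy (low modes after Grimme, 1 atm), above the reactant at its lowest located minimum. The standard state is the remaining choice: the harmonic treatment shows a barrier of 8.9 kcal/mol at ωB97M-V/def2-TZVP//B3LYP-D3(BJ)/def2-SVP in the gas phase, in free energy (harmonic, 1 M), above the reactant at its lowest located minimum, and the other shows a barrier of 9.0 kcal/mol at ωB97M-V/def2-TZVP//B3LYP-D3(BJ)/def2-SVP in the gas phase, in free energy (low modes after Grimme, 1 M), above the reactant at its lowest located minimum.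

From where is all of this counted? Every figure so far starts from the reactant at its lowest located minimum. The path itself begins at a minimum of its own, and the climb from there is a barrier of 9.8 kcal/mol at ωB97M-V/def2-TZVP//B3LYP-D3(BJ)/def2-SVP in the gas phase, in electronic energy, above the minimum at the reactant end of the path.

Where does the step lead? The path closes with a -39.5 kcal/mol reaction energy at ωB97M-V/def2-TZVP//B3LYP-D3(BJ)/def2-SVP in the gas phase, in electronic energy, between the minima at the two ends of the path. A second figure is a -37.5 kcal/mol reaction energy at B3LYP-D3(BJ)/def2-SVP in the gas phase, in electronic energy, between the minima at the two ends of the path. A third is a -38.1 kcal/mol reaction energy at ωB97M-V/def2-TZVP//B3LYP-D3(BJ)/def2-SVP in the gas phase, in electronic energy, between the separate, relaxed molecules of the two sides. The blind forecast of -58.0 kcal/mol for the reaction energy in electronic energy between the separate, relaxed molecules of the two sides at ωB97M-V/def2-TZVP//B3LYP-D3(BJ)/def2-SVP in the gas phase proved 19.9 kcal/mol too low.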